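`F[C:4]1=[CH:6][C@@H:2](c2ccccc2)[N:1]=[N:3][CH2:9]1>>F[C:4](/[CH:6]=[CH:2]/c1ccccc1)=[CH2:9].[N:1]#[N:3]`

`COC(=O)O[C:4]1=[CH:6][C@H:2](c2ccccc2)[N:1]=[N:3][CH2:9]1>>COC(=O)O[C:4](/[CH:6]=[CH:2]/c1ccccc1)=[CH2:9].[N:1]#[N:3]`

As drawn, from left to right, either reaction is a retro-Diels-Alder loss of dinitrogen from a 3,6-dihydropyridazine to a diene.

What stays the same in the fluoro member and the methoxycarbonyloxy member is the skeleton of the reactant, a six-membered ring that holds two adjacent nitrogen atoms. Read around the ring, the atoms run C2, N1, N3, C9, C4, C6 and back to C2, with double bonds drawn at N3-N1 and C6-C4. C2 carries a phenyl group and one hydrogen, C9 is a methylene carbon, and C6 carries one hydrogen.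

In both members, two bonds break, C2-N1 and C9-N3, and no new bond joins atoms that were apart. C2-C6 rises to a double bond, C4-C9 rises to a double bond, C6-C4 drops to a single bond, and N3-N1 rises to a triple bond.

The one group that differs stands on C4: a fluorine atom in the fluoro member, and in the methoxycarbonyloxy member a methoxycarbonyloxy group bound through oxygen. C4 holds no bond to nitrogen. It stands directly next to C9, one of the two carbons that lose such a bond, and C6 lies between it and C2.

Each member gives dinitrogen, from N1 and N3, and an open-chain diene. In that diene, C9 is a terminal methylene carbon, C4 still bears the varied group, and C2 still bears the phenyl group, with the alkene at C2-C6 drawn trans.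

Either member's barrier starts from the reactant at its lowest located minimum; all barriers here come from one level, B3LYP-D3(BJ)/def2-SVP, in the gas phase; no lower barrier is named where the two lie within 1.0 kcal/mol; both kinds of energy rest on the geometries computed at B3LYP-D3(BJ)/def2-SVP, and the harmonic frequencies are computed there too; zero-point-corrected means that the zero-point energy of the harmonic vibrations is added to the electronic energy.

In electronic energy the barrier is 7.2 kcal/mol for the fluoro member and 8.6 kcal/mol for the methoxycarbonyloxy member: the fluoro member has the lower barrier, by 1.4 kcal/mol.

In the zero-point-corrected energy one finds a barrier of 5.2 kcal/mol for the fluoro member and of 6.6 kcal/mol for the methoxycarbonyloxy member; the fluoro member's is the lower by 1.4 kcal/mol.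

The fluoro member's barrier moves by -2.0 kcal/mol from electronic energy to the zero-point-corrected energy, the methoxycarbonyloxy member's by -2.0 kcal/mol: taken as the methoxycarbonyloxy member's barrier less the fluoro member's, the gap is +1.4 kcal/mol before the change and after, the same to the tenth.

With 315 pairs of 253 reactions of this class counted, by size, the median move is 1.8 kcal/mol for a barrier and 0.1 kcal/mol for a gap, and eight gaps of ten move by 0.3 kcal/mol or less; among the 144 pairs with a called gap in electronic energy the order is the same in the zero-point-corrected energy for 131, the other way round for none and too close to call for 13; this pair is among those counted.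

Turning to a further pair of the class, the estimate of the gap in the zero-point-corrected energy is the gap in electronic energy, to within 0.3 kcal/mol in eight cases of ten; against a gap's 0.1 kcal/mol, a barrier's own median move is 1.8 kcal/mol: twice as much or more; what is counted is what the change of the kind of energy does to a pair's gap, not the error of the harmonic treatment.

Worked on this pair: a move of 0.0 kcal/mol, within the allowance of 0.3 kcal/mol; and the order stands: the lower barrier is the fluoro member's in electronic energy and in the zero-point-corrected energy.

How often such an estimate holds was counted on some computed cases of the class; for further cases it may hold less often.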